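`O=[C:4]=[CH:5]F.C1CC1[CH:6]=[O:1]>>O=[C:4]1[C@H:5](F)[C@H:6](C2CC2)[O:1]1`

`O=[C:4]=[CH:5]Cl.C1CC1[CH:6]=[O:1]>>O=[C:4]1[C@H:5](Cl)[C@H:6](C2CC2)[O:1]1`

The two reactions shown share their class: either one, taken from left to right as drawn, is a [2+2] cycloaddition of a ketene with a carbonyl compound to a beta-lactone.

The fluoro member and the chloro member differ in a single atom: fluorine in the fluoro member, chlorine in the chloro member. On the left-hand side of each reaction stand two molecules: a halogen-bearing ketene, with C5 double-bonded to C4, and cyclopropanecarbaldehyde, with the cyclopropyl ring on C6 and C6 double-bonded to O1. On the right-hand side stands one molecule, a beta-lactone, whose four-membered ring runs C4, C5, C6, O1. In both members the C5-C6 bond and the C4-O1 bond are new. The C5-C4 double bond drops to a single bond, and the C6-O1 double bond drops to a single bond. The halogen sits on C5, an atom whose bonds change, on both sides: on a ketene carbon on the left-hand side, on a ring carbon on the right-hand side.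

The reaction energies compared are electronic ones, for the gas phase; at neither level is a structure relaxed again: reactants and products stand as optimised at B3LYP-D3(BJ)/def2-SVP; which member has the lower, that is the more negative, reaction energy is said only for differences above 1.0 kcal/mol; a reaction energy is, for both members, the difference between the separate, relaxed molecules of the two sides, left-hand side subtracted from right-hand side.

The fluoro member has a reaction energy of -41.6 kcal/mol at B3LYP-D3(BJ)/def2-SVP, the chloro member one of -34.8 kcal/mol; the difference comes to 6.8 kcal/mol, and the lower value belongs to the fluoro member.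

At B3LYP-D3(BJ)/def2-TZVP the reaction energy of the fluoro member is -35.2 kcal/mol and that of the chloro member -28.6 kcal/mol; the fluoro member's reaction energy is the lower of the two, by 6.6 kcal/mol.

Subtracting the fluoro member's reaction energy from the chloro member's gives the energy of a formal exchange: the chloro member's reaction forwards, the fluoro member's backwards.

The shifts from B3LYP-D3(BJ)/def2-SVP to B3LYP-D3(BJ)/def2-TZVP are +6.4 kcal/mol (the fluoro member) and +6.2 kcal/mol (the chloro member); the difference reads +6.8 kcal/mol at B3LYP-D3(BJ)/def2-SVP and +6.6 kcal/mol at B3LYP-D3(BJ)/def2-TZVP and so changes by 0.2 kcal/mol.

For 461 pairs from 357 reactions of the class, a pair's difference changes by a median of 0.4 kcal/mol, against 6.2 kcal/mol for a reaction energy alone, both as sizes; in eight pairs out of ten the change is 1.1 kcal/mol or less; ranking is possible at B3LYP-D3(BJ)/def2-SVP for 393 pairs: at B3LYP-D3(BJ)/def2-TZVP the ranking comes out the same in 382, opposite in none, too close to call in 11; this pair was itself counted.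

For a pair of the class that was not counted, the difference at B3LYP-D3(BJ)/def2-TZVP can be put equal to the one at B3LYP-D3(BJ)/def2-SVP, a rule that is off by 1.1 kcal/mol or less eight times out of ten; of the 393 ranked pairs the ranking survives in 382; the 0.4 kcal/mol of a difference compares with 6.2 kcal/mol for a reaction energy on its own: at least double; agreement between the two settings is counted; the accuracy of either level is a separate matter.

Carried over unchanged, this pair's difference would be off by 0.2 kcal/mol, within the 1.1 kcal/mol allowed; the ranking is the same both times: the fluoro member lies lower at B3LYP-D3(BJ)/def2-SVP and at B3LYP-D3(BJ)/def2-TZVP.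

How often such an estimate holds was counted on some computed cases of the class; for further cases it may hold less often.

The reaction energies are better taken from ωB97M-V/def2-TZVP, which on the same geometries gives -42.4 kcal/mol for the fluoro member and -35.4 kcal/mol for the chloro member.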